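`CO[B:7](OC)[CH2:6]/[CH:3]=[CH:1]/C1CC1`

Start with what is drawn. Boron B7 carries two methoxy groups and sits on the methylene carbon C6, C6 is joined to C3, and the other end of the double bond, C1, carries a cyclopropyl ring. The drawing reads `CO[B:7](OC)[CH2:6]/[CH:3]=[CH:1]/C1CC1>>CO[B:7](OC)[C@H:1](C1CC1)[CH:3]=[CH2:6]`. On the right side, B7 keeps both methoxy groups and now sits on C1, beside the cyclopropyl ring, while C3 and C6 make up a terminal vinyl group. So B7-C1 forms and B7-C6 breaks. C6-C3 rises to a double bond, and C3-C1 drops to a single bond.

The step drawn here, read from left to right, is a 1,3-borotropic shift of an allylboron compound.

How high is the climb for boron to travel from C6 to C1? And how much does that figure depend on the kind of energy I read and on the point where I start counting? Those are the questions a chemist has to settle before quoting any barrier.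

To keep the books straight, unless something else is named, an energy here is an electronic energy at ωB97M-V/def2-TZVP on geometries from B3LYP-D3(BJ)/def2-SVP in the gas phase and a barrier is counted from the reactant at its lowest located minimum. On that footing the shift faces a barrier that comes to 41.8 kcal/mol in electronic energy above the reactant at its lowest located minimum at ωB97M-V/def2-TZVP//B3LYP-D3(BJ)/def2-SVP in the gas phase. With zero-point energy counted, the step faces a barrier that comes to 40.7 kcal/mol in electronic energy with zero-point energy above the reactant at its lowest located minimum at ωB97M-V/def2-TZVP//B3LYP-D3(BJ)/def2-SVP in the gas phase. Next comes a barrier that comes to 40.1 kcal/mol in enthalpy above the reactant at its lowest located minimum at ωB97M-V/def2-TZVP//B3LYP-D3(BJ)/def2-SVP in the gas phase.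

The number most of us want to compare with a reaction temperature is another one. The free energy of activation is the gap in free energy between the starting material and the saddle point, the quantity that sets how fast a reaction goes. The calculation arrives at a barrier that comes to 42.8 kcal/mol in free energy (harmonic, 1 atm) above the reactant at its lowest located minimum at ωB97M-V/def2-TZVP//B3LYP-D3(BJ)/def2-SVP in the gas phase. Changing the standard state brings a barrier that comes to 42.8 kcal/mol in free energy (harmonic, 1 M) above the reactant at its lowest located minimum at ωB97M-V/def2-TZVP//B3LYP-D3(BJ)/def2-SVP in the gas phase. Handling the low modes differently brings a barrier that comes to 41.9 kcal/mol in free energy (low modes after Grimme, 1 atm) above the reactant at its lowest located minimum at ωB97M-V/def2-TZVP//B3LYP-D3(BJ)/def2-SVP in the gas phase. With both choices changed, the step has a barrier that comes to 41.9 kcal/mol in free energy (low modes after Grimme, 1 M) above the reactant at its lowest located minimum at ωB97M-V/def2-TZVP//B3LYP-D3(BJ)/def2-SVP in the gas phase. Seen from the geometry level, at B3LYP-D3(BJ)/def2-SVP in the gas phase, free energy (low modes after Grimme, 1 M) in place of electronic energy moves the barrier, counted from the reactant at its lowest located minimum, by 0.1 kcal/mol: the two values count as about the same.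

Where does the count start? The minimum at the reactant end of the path is a starting point of its own, and from there the shift faces a barrier that comes to 41.6 kcal/mol in electronic energy above the minimum at the reactant end of the path at ωB97M-V/def2-TZVP//B3LYP-D3(BJ)/def2-SVP in the gas phase.

Where does the step lead? The step has a 4.4 kcal/mol reaction energy in electronic energy between the minima at the two ends of the path at ωB97M-V/def2-TZVP//B3LYP-D3(BJ)/def2-SVP in the gas phase. The same step has a 4.9 kcal/mol reaction energy in electronic energy between the minima at the two ends of the path at B3LYP-D3(BJ)/def2-SVP in the gas phase.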